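Notes to self on the triene `C[Si](C)(C)[C:9](/[CH:2]=[CH:10]\[CH:3]=[CH:11]/[CH3:6])=[CH:4]\F`. Read the chain from the methyl end: C6 carries H6 and is bonded to C11, C11 is double-bonded to C3, C3 is joined to C10, C10 is double-bonded to C2, and C2 is bonded to C9. C9 holds the trimethylsilyl group and a double bond to C4, and C4 holds the fluorine. Silicon and fluorine both sit at the opposite end of the chain from C6. That end offers H6 two landing sites: C2, right beside C9, and C4, on the other side of C9.

Route one is the one-five hydrogen shift to ZZ-triene, drawn as `C[Si](C)(C)C(=C\F)/[CH:2]=[CH:10]\[CH:3]=[CH:11]/[CH3:6]>>C[Si](C)(C)/C(=C\F)[CH2:2]/[CH:10]=[CH:3]\[CH:11]=[CH2:6]`. H6-C6 breaks and H6-C2 forms. C6-C11 rises to a double bond, C3-C10 rises to a double bond, C11-C3 drops to a single bond and C10-C2 drops to a single bond. The product is `[CH2:6]=[CH:11]/[CH:3]=[CH:10]\[CH2:2]/C(=C/F)[Si](C)(C)C`: C2 has become a saturated carbon between C9 and C10, and the silyl-bearing fluoroalkene is cut off from the new diene.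

Route two is the one-seven hydrogen shift to EZ-triene, drawn as `C[Si](C)(C)[C:9](/[CH:2]=[CH:10]\[CH:3]=[CH:11]/[CH3:6])=[CH:4]\F>>C[Si](C)(C)/[C:9](=[CH:2]/[CH:10]=[CH:3]\[CH:11]=[CH2:6])[CH2:4]F`. H6-C6 breaks here as well, and H6-C4 forms. C6-C11 rises to a double bond, C3-C10 rises to a double bond, and C2-C9 rises to a double bond. C11-C3 drops to a single bond, C10-C2 drops to a single bond, and C9-C4 drops to a single bond. The product `[CH2:6]=[CH:11]/[CH:3]=[CH:10]\[CH:2]=[C:9](/[CH2:4]F)[Si](C)(C)C` has a fluoromethyl group on C9 and three double bonds in an unbroken conjugated row from C9 to C6.

The forecaster reasoned that the contrast would lie in the acceptor and in the stretch of polyene that H6 crosses. The forecaster thought that the one-seven product would be the more stable one. It reasoned that the one-seven transition state would keep the whole polyene delocalised, while the one-five transition state would delocalise only part of it. It also reasoned that H6 would land at a carbon whose electron density the fluorine had lowered, and that the silicon on C9 would help stabilise the developing charge pattern. The forecaster thought that the tighter transfer to C2 would force a compressed geometry and lose pi stabilisation. The forecaster expected that the one-seven hydrogen shift to EZ-triene path would have the lower barrier, and it guessed a figure for the gap.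

For the energies, the level is ωB97M-V/def2-TZVP//B3LYP-D3(BJ)/def2-SVP in the gas phase and the energies are given in electronic energy, unless something else is named; a barrier is counted from the reactant at its lowest located minimum. The blind forecast that the one-seven hydrogen shift to EZ-triene path would have the lower barrier holds: the barrier in electronic energy above the reactant at its lowest located minimum at ωB97M-V/def2-TZVP//B3LYP-D3(BJ)/def2-SVP in the gas phase on the one-five hydrogen shift to ZZ-triene path, 41.3 kcal/mol, is higher than that on the one-seven hydrogen shift to EZ-triene path, 29.0 kcal/mol. As for the size of the gap, the blind forecast of 7.0 kcal/mol for the gap by which the one-seven hydrogen shift to EZ-triene path would lie below the other, both barriers taken in electronic energy above the reactant at its lowest located minimum at ωB97M-V/def2-TZVP//B3LYP-D3(BJ)/def2-SVP in the gas phase, came out 5.3 kcal/mol too small.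

Now the two saddle points. Bond orders are Wiberg bond orders in the IAO basis, at B3LYP-D3(BJ)/def2-SVP. On the one-five route the saddle point shows H6-C2 at 1.46 Å and H6-C6 at 1.44 Å at the transition state of the one-five hydrogen shift to ZZ-triene path. At the transition state of the one-five hydrogen shift to ZZ-triene path, H6-C6 and H6-C2 are about equally far along. Over on the one-seven route, the saddle point has H6-C4 at 1.36 Å and H6-C6 at 1.37 Å at the transition state of the one-seven hydrogen shift to EZ-triene path. At the transition state of the one-seven hydrogen shift to EZ-triene path, H6-C6 and H6-C4 are about equally far along. Reading the two side by side, the transition state is central in both paths, and the two paths are about the same in the mean share of their change in bond order that the two forming and breaking bonds have made and the synchronicity, all at the transition state.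

Putting the two barriers next to each other, the barrier in electronic energy above the reactant at its lowest located minimum at ωB97M-V/def2-TZVP//B3LYP-D3(BJ)/def2-SVP in the gas phase of the one-five hydrogen shift to ZZ-triene path lies 12.3 kcal/mol above that of the one-seven hydrogen shift to EZ-triene path. The verdict on the fork: the one-seven hydrogen shift to EZ-triene path is favoured over the one-five hydrogen shift to ZZ-triene path, of the paths computed. For a second look at the pair, the barrier in electronic energy above the reactant at its lowest located minimum at B3LYP-D3(BJ)/def2-SVP in the gas phase on the one-seven hydrogen shift to EZ-triene path, 21.6 kcal/mol, is lower than that on the one-five hydrogen shift to ZZ-triene path, 38.5 kcal/mol.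

One length still to compare is the breaking bond. H6-C6 at the transition state of the one-five hydrogen shift to ZZ-triene path, 1.44 Å, is longer than that bond at the transition state of the one-seven hydrogen shift to EZ-triene path, 1.37 Å. Does the H6-C6 distance at the transition state go along with the barrier here?

In this pair the lower barrier in electronic energy above the reactant at its lowest located minimum at ωB97M-V/def2-TZVP//B3LYP-D3(BJ)/def2-SVP in the gas phase goes with the shorter H6-C6 distance at the transition state.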